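Question: for `CC(C)[N:5]=[N+:6]=[N-:9].C1COC([C:2]#[N:7])O1>>CC(C)[n:5]1[n:6][n:9][n:7][c:2]1C1OCCO1`, what barrier and what reaction energy does each level of theory give on the same optimised structures?

Answer: N5-C2 and N9-N7 are the two bonds that form. No bond has to be broken outright. N5 is the azide nitrogen that carries the isopropyl group, and N9 is the terminal azide nitrogen. As drawn, N6 bears the positive formal charge and N9 the negative one. C2 and N7 are the carbon and the nitrogen of the cyano group, and C2 carries a five-membered ring with two oxygens. The atoms N5, N6 and N9 stay linked in a chain, C2 stays linked to N7, and in the product N5, N6, N9, N7 and C2 make up a new ring of five atoms.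

The step drawn here, read from left to right, is a 1,3-dipolar cycloaddition of an organic azide to a cyano group.

The saddle point and the minima on both sides were optimised at B3LYP-D3(BJ)/def2-SVP in the gas phase, and at the saddle point the reacting atoms form a ring of five atoms. Every other level is a single point on those structures. What barrier does each level give, what reaction energy, and how large is the shift from the level of the structures?

Energies are given in electronic energy at B3LYP-D3(BJ)/def2-SVP in the gas phase and a barrier is counted from the separated molecules, unless something else is named.

What does the level of the structures themselves say? The step has a 14.9 kcal/mol barrier above the separated molecules, in electronic energy at B3LYP-D3(BJ)/def2-SVP in the gas phase. Across the whole step the calculation places a reaction energy that comes to -38.3 kcal/mol between the separate, relaxed molecules of the two sides, in electronic energy at B3LYP-D3(BJ)/def2-SVP in the gas phase.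

Next the dispersion term comes off, and the basis set stays. The step now has a 21.6 kcal/mol barrier above the separated molecules, in electronic energy at B3LYP/def2-SVP//B3LYP-D3(BJ)/def2-SVP in the gas phase. Its two sides show a reaction energy that comes to -31.5 kcal/mol between the separate, relaxed molecules of the two sides, in electronic energy at B3LYP/def2-SVP//B3LYP-D3(BJ)/def2-SVP in the gas phase. What is the dispersion term's share of the barrier? At B3LYP-D3(BJ)/def2-SVP, in electronic energy, the D3(BJ) dispersion term lowers the barrier, counted from the separated molecules, by 6.7 kcal/mol.

The last level brings the dispersion term back and changes the basis set. The saddle point now carries a 20.5 kcal/mol barrier above the separated molecules, in electronic energy at B3LYP-D3(BJ)/def2-TZVP//B3LYP-D3(BJ)/def2-SVP in the gas phase. The step as a whole shows a reaction energy that comes to -29.7 kcal/mol between the separate, relaxed molecules of the two sides, in electronic energy at B3LYP-D3(BJ)/def2-TZVP//B3LYP-D3(BJ)/def2-SVP in the gas phase. How large is the shift for this change of basis set? Going from B3LYP-D3(BJ)/def2-SVP to B3LYP-D3(BJ)/def2-TZVP//B3LYP-D3(BJ)/def2-SVP, in electronic energy in the gas phase, raises the barrier, counted from the separated molecules, by 5.6 kcal/mol.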